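The ring in which the bonds change has six atoms at the saddle point of `CC(=O)N[c:9]1o[cH:3][cH:2][cH:1]1.C1COC([CH:6]=[O:7])O1>>CC(=O)N[C@:9]12O[C@H:3]([CH:2]=[CH:1]1)[C@@H:6](C1OCCO1)[O:7]2`: C9, C1, C2, C3, C6 and O7. In the left-hand structure, C9 and C3 are the two carbons bonded to the oxygen of a five-membered ring, and C1 and C2 complete that ring between them. C9 also carries the nitrogen of the acetamide group. The other molecule brings C6 and O7, the carbon and oxygen of its aldehyde group, and C6 is joined to a second five-membered ring that contains two oxygen atoms. The right-hand structure shows what must change. Two bonds form, C3-C6 and C9-O7, which tie the aldehyde carbon to C3 and the aldehyde oxygen to C9. C6-O7 drops to a single bond, C3-C2 and C1-C9 each drop to a single bond, and C2-C1 rises to a double bond. C9 ends up bonded to the nitrogen, the original ring oxygen, O7 and C1. The step drawn here, read from left to right, is a hetero-Diels-Alder reaction of a diene with a heterodienophile.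

The saddle point and the minima on both sides were optimised at B3LYP-D3(BJ)/def2-SVP, and every other level here is a single point on those geometries. What does going from the level of the geometry to each other level do to the barrier of this step? How high is the barrier at each level? Does the reaction energy keep one sign from level to level? Throughout, the setting, unless another is named: electronic energy, B3LYP-D3(BJ)/def2-SVP, the gas phase, with a barrier measured from the separated molecules. The transition state computed for this step is the exo one.

With the functional kept and the basis set changed, from B3LYP-D3(BJ)/def2-SVP to B3LYP-D3(BJ)/def2-TZVP//B3LYP-D3(BJ)/def2-SVP the barrier, counted from the separated molecules, rises by 5.7 kcal/mol; both barriers are in electronic energy in the gas phase. With a second functional in place, from B3LYP-D3(BJ)/def2-SVP to ωB97X-D/6-311+G(d,p)//B3LYP-D3(BJ)/def2-SVP the barrier, counted from the separated molecules, rises by 4.4 kcal/mol; both barriers are in electronic energy in the gas phase. With that second functional on another basis set, from B3LYP-D3(BJ)/def2-SVP to ωB97X-D/def2-TZVP//B3LYP-D3(BJ)/def2-SVP the barrier, counted from the separated molecules, rises by 6.3 kcal/mol; both barriers are in electronic energy in the gas phase.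

And the barriers themselves? Level after level on the same structures (the saddle point and the minima on both sides, from B3LYP-D3(BJ)/def2-SVP), the barrier in electronic energy above the separated molecules in the gas phase reads 9.8 kcal/mol at B3LYP-D3(BJ)/def2-SVP, 15.5 kcal/mol at B3LYP-D3(BJ)/def2-TZVP, 14.2 kcal/mol at ωB97X-D/6-311+G(d,p) and 16.1 kcal/mol at ωB97X-D/def2-TZVP.

Now the reaction energies, taken in the same order of levels. The calculation opens with a reaction energy of -1.8 kcal/mol at B3LYP-D3(BJ)/def2-SVP in the gas phase, in electronic energy, between the separate, relaxed molecules of the two sides. Next comes a reaction energy of 3.0 kcal/mol at B3LYP-D3(BJ)/def2-TZVP//B3LYP-D3(BJ)/def2-SVP in the gas phase, in electronic energy, between the separate, relaxed molecules of the two sides. The third entry is a reaction energy of -3.8 kcal/mol at ωB97X-D/6-311+G(d,p)//B3LYP-D3(BJ)/def2-SVP in the gas phase, in electronic energy, between the separate, relaxed molecules of the two sides. The series closes with a reaction energy of -2.5 kcal/mol at ωB97X-D/def2-TZVP//B3LYP-D3(BJ)/def2-SVP in the gas phase, in electronic energy, between the separate, relaxed molecules of the two sides.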